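The question is what barrier the step from `C=C1NC(=O)[C@@H]1C` to `C=C=CC` and `N=C=O` carries, and where that barrier stands among the steps of its class. In the reactant `C=[C:6]1[NH:9][C:7](=O)[C@@H:8]1C`, a methylene group sits on C6 through an exocyclic double bond, a hydrogen sits on N9, a carbonyl oxygen sits on C7, and a methyl group and a hydrogen sit on C8. The step as drawn is `C=[C:6]1[NH:9][C:7](=O)[C@@H:8]1C>>C=[C:6]=[CH:8]C.O=[C:7]=[NH:9]`. A class means here the same pattern of bonds that form, break or change their order, between the same elements; its members are steps of two public data sets, computed anew.

The reactant is a lactam with a ring of four atoms: C6, N9, C7 and C8. The amide unit lies along N9-C7, with the carbonyl group at C7. C6 is an alkene carbon, bonded to N9, to C8 and to the methylene carbon. C8 is the one stereocentre of the molecule, and its ring neighbours are C6 and C7. N9 has the same two carbons as ring neighbours, which places N9 and C8 opposite each other in the ring.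

All four ring bonds take part in the step. C8-C7 breaks and N9-C6 breaks; these two bonds lie opposite each other in the ring. C8-C6 rises to a double bond, and N9-C7 rises to a double bond. At the saddle point the reacting atoms form a ring of four atoms.

One molecule gives two. In the allene `C=[C:6]=[CH:8]C`, C6 now bears two double bonds, one to the methylene carbon and one to C8, and C8 bears its methyl group and one hydrogen, with its stereocentre gone. In `[NH:9]=[C:7]=O`, C7 bears double bonds to oxygen and to N9, and N9 bears its hydrogen.

On geometries from B3LYP-D3(BJ)/def2-SVP throughout: electronic energies in the gas phase, with barriers from the minimum at the reactant end of the path. From M06-2X/def2-TZVP to ωB97M-V/def2-TZVP this step's barrier goes from 65.6 kcal/mol to 65.5 kcal/mol: by -0.1 kcal/mol. Its class, 85 steps computed alike, has a median of +0.6 kcal/mol for that change, with eight of ten from -0.3 kcal/mol to +1.7 kcal/mol: this step lies inside that span. For a next step of this class computed alike: add the class's median to the barrier at M06-2X/def2-TZVP and allow for 1.1 kcal/mol: in eight of ten or more of these steps the sum lay that near the barrier at ωB97M-V/def2-TZVP. On this step itself 65.6 kcal/mol with the median added gives 66.2 kcal/mol, 0.7 kcal/mol from the 65.5 kcal/mol at ωB97M-V/def2-TZVP: within that allowance; without the median added the miss is 0.1 kcal/mol; this step is itself among the 85 steps counted.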